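The forecaster could see the structures, the bonds that change, the level, the medium and the question; it could see no number of the calculation. The reaction as drawn is `Cl[C:5](=[CH2:2])[CH:4]=[O:7].CO[C:9]1=[CH:8]CCCC1>>CO[C@@:9]12CCCC[C@@H:8]1[CH2:2][C:5](Cl)=[CH:4][O:7]2`. The step drawn here, read from left to right, is a hetero-Diels-Alder reaction of a heterodiene with an alkene. The ring that holds the reacting double bond sits under the diene's two inner atoms, and the group on that ring's reacting carbon points away from them. In this reaction, partner A is `[CH2:2]=[C:5](Cl)[CH:4]=[O:7]`, which bears C2, C4, C5 and O7, and partner B is `CO[C:9]1=[CH:8]CCCC1`, which bears C8 and C9. In partner A, C5 carries the chlorine and stands between the C2 methylene end and the C4 aldehyde carbon, and C4 is double-bonded to O7. In partner B, C9 carries the methoxy group and is double-bonded to C8, and both atoms lie in a six-membered ring. Two bonds form, C2-C8 and O7-C9. In the drawn product, C2-C5, C4-O7 and C8-C9 are single bonds and C5-C4 is a double bond. The chlorine stays on C5, while C9 ends up bonded to two oxygen atoms, O7 and the methoxy oxygen. A new six-membered ring closes through C2, C5, C4, O7, C9 and C8.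

The forecaster reasoned that the aldehyde group and the chlorine would make partner A electron poor. It reasoned that the methoxy group would make partner B electron rich, with the nucleophilic character at C8. That pairing should join C8 to C2, the carbon that a nucleophile would attack. The forecaster expected C2-C8 to be well developed at the transition state. O7-C9 should lag and should still be long there. The forecaster guessed a length for each of these two bonds, and it expected the second to be clearly the longer. It reasoned that C9 would only be starting to pyramidalize and that the ring would be far from closed, so the transition state should lie on the early side of the path. The forecaster expected a modest electronic cost for a good donor meeting a good acceptor. It reasoned that combining two molecules into one would add a considerable entropic penalty, and it guessed the free-energy barrier from those two terms.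

What length does each new contact have at the transition state? For the carbon-carbon contact, the optimised structure has C2-C8 measuring 2.01 Å at the transition state. The forecast of 2.05 Å for C2-C8 is 0.04 Å longer than the calculated value and counts as a hit. The product has C2-C8 measuring 1.54 Å at the product end of the path. For the oxygen-carbon contact, the optimised structure has O7-C9 measuring 2.47 Å at the transition state. The forecast of 2.65 Å for O7-C9 is 0.18 Å longer than the calculated value. The product has O7-C9 measuring 1.44 Å at the product end of the path.

How far have the bonds come at this point? Bond orders are Wiberg bond orders in the IAO basis and charges are IAO charges, at B3LYP-D3(BJ)/def2-SVP. The calculation assigns a C2-C8 bond order of 0.50 at the transition state and an O7-C9 bond order of 0.13. C2-C8 has covered 50% of the way to its product bond order, and O7-C9 has covered 15% of the way to its product bond order. The two forming bonds have made 32% of their change in bond order on average. As to the place of this structure on the path, the blind forecast that the transition state would be early holds: the transition state is early. Along the path O7-C9 lags behind C2-C8, and along the path the bonds change in one stage. Within partner A the transition state holds a C5-C4 bond order of 1.30 at the transition state, a C2-C5 bond order of 1.36 and a C4-O7 bond order of 1.57. The reacting bond of partner B stands at a C8-C9 bond order of 1.35.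

Charge moves between the two molecules: partner A has taken up 0.33 e of charge at the transition state, and partner B has given up 0.33 e of charge at the transition state. O7 has a charge of -0.39 e on O7 at the reactant end of the path and then a charge of -0.50 e on O7 at the transition state. C9 has a charge of 0.20 e on C9 at the reactant end of the path and then a charge of 0.30 e on C9 at the transition state. Among the frontier orbitals, the gap from the HOMO of partner B to the LUMO of partner A at B3LYP-D3(BJ)/def2-SVP, 3.4 eV, is smaller than the gap from the HOMO of partner A to the LUMO of partner B at B3LYP-D3(BJ)/def2-SVP, 8.4 eV.

What remains is the energy. Here the level is ωB97M-V/def2-TZVP//B3LYP-D3(BJ)/def2-SVP in the gas phase, energies are told in free energy (harmonic, 1 M) and a barrier is measured from the separated molecules, save where something else is named. Deforming each molecule to its shape at the transition state has a price: the electronic distortion energy of partner A at B3LYP-D3(BJ)/def2-SVP in the gas phase, 15.9 kcal/mol, is smaller than that of partner B, 17.1 kcal/mol. The 15.9 kcal/mol of electronic energy to distort partner A, the 17.1 kcal/mol of electronic energy to distort partner B and the electronic interaction energy of -23.5 kcal/mol between them add up to the barrier of 9.5 kcal/mol in electronic energy above the separated molecules at B3LYP-D3(BJ)/def2-SVP in the gas phase. A continuum medium can be placed around the same structures. Going from the gas phase to the SMD (solvation model based on density) continuum model of acetonitrile at B3LYP-D3(BJ)/def2-SVP, in electronic energy, moves the barrier, counted from the separated molecules, by 0.1 kcal/mol: the two values count as about the same. The drawn step as a whole comes with a reaction energy that comes to -20.2 kcal/mol in free energy (harmonic, 1 M) between the separate, relaxed molecules of the two sides at ωB97M-V/def2-TZVP//B3LYP-D3(BJ)/def2-SVP in the gas phase. Now the height of the climb in free energy. Level after level on the same structures (the saddle point and the minima on both sides, from B3LYP-D3(BJ)/def2-SVP), the barrier in free energy (harmonic, 1 M) above the separated molecules in the gas phase reads 22.8 kcal/mol at B3LYP-D3(BJ)/def2-SVP, 27.3 kcal/mol at B3LYP-D3(BJ)/def2-TZVP, 30.2 kcal/mol at M06-2X/def2-TZVP, 26.8 kcal/mol at ωB97X-D/def2-SVP and 30.4 kcal/mol at ωB97M-V/def2-TZVP. The blind forecast of 24.0 kcal/mol for the barrier in free energy (harmonic, 1 M) above the separated molecules at ωB97M-V/def2-TZVP//B3LYP-D3(BJ)/def2-SVP in the gas phase lies 6.4 kcal/mol under the calculated value.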